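`COC(=O)[N-:2][N+:1](C)=[CH2:5].C[CH:7]=[CH2:3]`

You ask: how high is the barrier of this cycloaddition with a methyl group on the alkene, and what happens to it with a methoxy group in that place?

Start with what the drawing shows. The dipole `[CH2:5]=[N+:1](C)[N-:2]C(=O)OC` carries an ester group on N2, which bears the negative formal charge, and a methyl group on N1, which bears the positive one. N1 is doubly bonded to C5, a bare methylene carbon. In both alkenes C3 is a bare methylene end, and C7 carries the group that varies: methyl in `[CH2:3]=[CH:7]C`, methoxy in `[CH2:3]=[CH:7]OC`. Two new bonds form, C5-C7 and N2-C3. C5-N1 drops to a single bond, and C7-C3 drops to a single bond. The products `COC(=O)[N:2]1[CH2:3][C@H:7](C)[CH2:5][N:1]1C` and `COC(=O)[N:2]1[CH2:3][C@@H:7](OC)[CH2:5][N:1]1C` each hold a five-membered ring. The change sits directly on C7, an atom that takes a new bond.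

What would one expect from these structures alone? The forecaster reasoned that the ester group on N2 would draw density from the dipole. It reasoned that the reaction would then run mainly on donation from the alkene into the dipole. The forecaster expected the methoxy group to raise the filled frontier orbital of the alkene strongly, and it expected the methyl group to give only a weak lift. The forecaster thought that pairing C3 with N2 would be the less matched arrangement for the methoxy member. The forecaster concluded that the methoxy member would have the lower barrier, and it expected that pairing to trim the margin.

Energies are given in electronic energy at ωB97M-V/def2-TZVP//B3LYP-D3(BJ)/def2-SVP in the gas phase, unless something else is named, and a barrier is counted from the separated molecules. On the order of the two members, the blind forecast that the methoxy member would have the lower barrier does not hold: the barrier in electronic energy above the separated molecules at ωB97M-V/def2-TZVP//B3LYP-D3(BJ)/def2-SVP in the gas phase for the methyl member, 7.8 kcal/mol, is lower than that for the methoxy member, 12.6 kcal/mol. The blind forecast of 2.5 kcal/mol for the gap by which the methoxy member would lie below the other, both barriers taken in electronic energy above the separated molecules at ωB97M-V/def2-TZVP//B3LYP-D3(BJ)/def2-SVP in the gas phase, came out 7.3 kcal/mol too large. Read from one member to the other in the calculation, the barrier in electronic energy above the separated molecules at ωB97M-V/def2-TZVP//B3LYP-D3(BJ)/def2-SVP in the gas phase of the methoxy member lies 4.8 kcal/mol above that of the methyl member.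

Now look at each transition state, one forming bond at a time. C7 carries the changed group. The bond to ask about next is C5-C7. In the optimised structures, C5-C7 at the transition state of the methoxy member, 2.19 Å, is shorter than that bond at the transition state of the methyl member, 2.28 Å. The other new bond runs from N2 to C3, the alkene end that carries no group. There the calculation finds that N2-C3 at the transition state of the methyl member, 2.26 Å, is longer than that bond at the transition state of the methoxy member, 2.18 Å. Bond order is the second measure of progress, and by bond order is meant the Wiberg bond order in the IAO basis, at B3LYP-D3(BJ)/def2-SVP. The two members are about the same in the mean share of their change in bond order that the two forming bonds have made and the synchronicity, all at the transition state. Seen along the path, the transition state is early in both members. At the end of the step, in the products, the reaction energy in electronic energy between the separate, relaxed molecules of the two sides at ωB97M-V/def2-TZVP//B3LYP-D3(BJ)/def2-SVP in the gas phase for the methoxy member, -48.6 kcal/mol, is higher than that for the methyl member, -51.6 kcal/mol.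

Does the N2-C3 distance at the transition state go along with the barrier here?

In this pair the lower barrier in electronic energy above the separated molecules at ωB97M-V/def2-TZVP//B3LYP-D3(BJ)/def2-SVP in the gas phase goes with the longer N2-C3 distance at the transition state.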